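`C[N+:7](C)([C@@H:4](c1ccccc1)[CH:1]=[CH2:2])[O-:8]>>C[N:7](C)[O:8][CH2:2]/[CH:1]=[CH:4]/c1ccccc1`

`CC[C@H:4]([CH:1]=[CH2:2])[N+:7](C)(C)[O-:8]>>CC/[CH:4]=[CH:1]/[CH2:2][O:8][N:7](C)C`

Read from left to right, both reactions drawn here are of one class: each is a [2,3]-Meisenheimer rearrangement of an allylic amine oxide.

Both reactants carry the same core: a nitrogen N7 with two methyl groups and a formal positive charge, an oxygen O8 on that nitrogen with a formal negative charge, and a carbon C4 on the nitrogen that also holds one hydrogen and a vinyl group, C1 double-bonded to the methylene end C2. In the phenyl member and the ethyl member alike, the same bonds change. C2-O8 forms and C4-N7 breaks. C1-C4 rises to a double bond, and C2-C1 drops to a single bond. The one group that is changed is the group on C4: a phenyl ring in the phenyl member, an ethyl chain in the ethyl member. It sits directly on an atom that loses its bond to nitrogen and ends up in the new double bond. Both products are neutral, with no formal charges left. In each, the dimethylamino nitrogen stays on O8, O8 now sits on the methylene C2, and a trans double bond joins C1 to C4. The phenyl member's product has the ring on that double bond, and the ethyl member's product has the ethyl chain there.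

The level B3LYP-D3(BJ)/def2-SVP and the gas phase apply to every barrier here; both kinds of energy are computed on one set of geometries, optimised at B3LYP-D3(BJ)/def2-SVP, with the harmonic frequencies from there; at 1.0 kcal/mol or less a gap counts as too close to call; both members' barriers are counted from the reactant at its lowest located minimum; for the free energies every molecule counts as an ideal gas at 1 atm and 298.15 K.

For the phenyl member the barrier in electronic energy is 6.0 kcal/mol, for the ethyl member it is 10.6 kcal/mol, a gap of 4.6 kcal/mol with the phenyl member as the lower.

In free energy the calculation gives 5.7 kcal/mol for the phenyl member and 9.5 kcal/mol for the ethyl member: the two lie 3.8 kcal/mol apart, and the phenyl member has the lower barrier.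

The phenyl member's barrier moves by -0.3 kcal/mol from electronic energy to free energy, the ethyl member's by -1.1 kcal/mol; the gap, the ethyl member's barrier less the phenyl member's, goes from +4.6 kcal/mol to +3.8 kcal/mol: a move of 0.8 kcal/mol.

Taking the counted pairs of the class together, 196 pairs of 103 reactions, the sizes of the moves have these medians: 1.2 kcal/mol for a barrier, 0.6 kcal/mol for a gap; for eight of ten gaps the move is 1.0 kcal/mol or less; the order that is called in electronic energy, in 110 pairs, stands in free energy in 94, is turned round in none and is too close to call in 16; this pair is one of those counted.

Where a further pair of the class comes in, take the gap in electronic energy as the estimate of the gap in free energy, usually to within 1.0 kcal/mol; a single barrier is another matter: its median move, 1.2 kcal/mol, is at least twice the gap's, 0.6 kcal/mol; these numbers leave aside how near the harmonic treatment comes to the truth.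

Worked on this pair: a move of 0.8 kcal/mol, within the allowance of 1.0 kcal/mol; the pair's order holds: the phenyl member has the lower barrier in electronic energy and in free energy.

How often such an estimate holds was counted on some computed cases of the class; for further cases it may hold less often.

With the geometries unchanged, a better level, ωB97M-V/def2-TZVP, gives electronic barriers of 15.5 kcal/mol for the phenyl member and 21.1 kcal/mol for the ethyl member.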